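`C=CC[N+:5](=[CH2:9])[O-:3].N#CC[CH:2]=[CH2:7]`

Five atoms make up the ring in which the bonds change: C9, N5 and O3 of `C=CC[N+:5](=[CH2:9])[O-:3]`, and C2 and C7 of `[CH2:7]=[CH:2]CC#N`. What has to be known before anything else is which atom meets which. C2 carries the cyanomethyl group, C7 is the bare methylene end, and O3 and C9 are the two ends of the other molecule. One pairing joins C9 to C7 and O3 to C2, and the substituted carbon ends up at oxygen: `C=CC[N+:5](=[CH2:9])[O-:3].N#CC[CH:2]=[CH2:7]>>C=CC[N:5]1[CH2:9][CH2:7][C@H:2](CC#N)[O:3]1`. The other pairing joins C9 to C2 and O3 to C7, and the substituted carbon ends up at carbon: `C=CC[N+:5](=[CH2:9])[O-:3].N#CC[CH:2]=[CH2:7]>>C=CC[N:5]1[CH2:9][C@H:2](CC#N)[CH2:7][O:3]1`. In either pairing two bonds form, C9-N5 drops to a single bond and C7-C2 drops to a single bond.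

Each pairing also comes in an endo and an exo form, with the same bonds changing. The oxygen pairing leads to `C=CCN1CC[C@H](CC#N)O1` and `C=CCN1CC[C@@H](CC#N)O1`, the carbon pairing to `C=CCN1C[C@H](CC#N)CO1` and `C=CCN1C[C@@H](CC#N)CO1`. The two products of each pairing are mirror images, and its endo and exo forms each give both. That makes four paths, named by shape and by where the substituted carbon ends up.

For any talk of bonds in progress, bond orders are Wiberg bond orders in the IAO basis, at B3LYP-D3(BJ)/def2-SVP. Three things stay open then. How long are the new bonds at each transition state? How far has each one come? And how high is each barrier?

Start with the oxygen pairing. The optimised structure of its endo form has lengths of 2.13 Å for C9-C7 and 2.14 Å for O3-C2 at the transition state of the endo substituted carbon at oxygen path. How far have these two bonds come? C9-C7 has made 43% of its change in bond order, and O3-C2 has made 36% of its change in bond order. The exo form has lengths of 2.12 Å for C9-C7 and 2.14 Å for O3-C2 at the transition state of the exo substituted carbon at oxygen path. Does it differ in progress? C9-C7 has made 43% of its change in bond order, and O3-C2 has made 35% of its change in bond order.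

Now the carbon pairing, where the new bonds are C9-C2 and O3-C7. Its endo form has lengths of 2.17 Å for C9-C2 and 2.07 Å for O3-C7 at the transition state of the endo substituted carbon at carbon path. The same question of progress applies: C9-C2 has made 41% of its change in bond order, and O3-C7 has made 38% of its change in bond order. Its exo form has lengths of 2.18 Å for C9-C2 and 2.10 Å for O3-C7 at the transition state of the exo substituted carbon at carbon path. Again the bond orders are needed: C9-C2 has made 40% of its change in bond order, and O3-C7 has made 38% of its change in bond order. Does either bond of this exo form stand out? C9-C2 and O3-C7 are about equally far along at the transition state of the exo substituted carbon at carbon path. And where on the way from reactants to product do these structures sit? The transition state is early in all four paths.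

Only now can the energies be asked for, and a sceptic wants their terms settled beforehand: the level is ωB97M-V/def2-TZVP//B3LYP-D3(BJ)/def2-SVP in the gas phase and the energies are given in electronic energy, unless something else is named; a barrier is counted from the separated molecules. How high is each barrier? In the calculation, in rising order of the barrier in electronic energy above the separated molecules at ωB97M-V/def2-TZVP//B3LYP-D3(BJ)/def2-SVP in the gas phase: the exo substituted carbon at oxygen path, 8.3 kcal/mol; the endo substituted carbon at oxygen path, 9.6 kcal/mol; the endo substituted carbon at carbon path, 11.8 kcal/mol, and the exo substituted carbon at carbon path, 11.8 kcal/mol, about the same.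

The two forms of the oxygen pairing still call for a direct comparison. Set side by side, the exo substituted carbon at oxygen path is favoured over the endo substituted carbon at oxygen path, of the paths computed. As for the size of the gap, the barrier in electronic energy above the separated molecules at ωB97M-V/def2-TZVP//B3LYP-D3(BJ)/def2-SVP in the gas phase of the endo substituted carbon at oxygen path lies 1.3 kcal/mol above that of the exo substituted carbon at oxygen path.

One question remains, and it concerns the products. Turning to them, in rising order of the reaction energy in electronic energy between the separate, relaxed molecules of the two sides at ωB97M-V/def2-TZVP//B3LYP-D3(BJ)/def2-SVP in the gas phase: the endo substituted carbon at oxygen path, -39.0 kcal/mol, and the exo substituted carbon at oxygen path, -39.0 kcal/mol, about the same; the exo substituted carbon at carbon path, -34.7 kcal/mol, and the endo substituted carbon at carbon path, -34.0 kcal/mol, about the same. The small gap between the two products of the carbon pairing can only come from the conformers computed.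

Does the reaction energy go along with the barrier here?

Among the four paths, in every pair that differs in both, the lower barrier in electronic energy above the separated molecules at ωB97M-V/def2-TZVP//B3LYP-D3(BJ)/def2-SVP in the gas phase goes with the lower reaction energy between the separate, relaxed molecules of the two sides; in one further pair the barrier differs though the reaction energy does not.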